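The phenyl member: `c1ccc([C:8]([CH:2]=[C:7]=[O:3])=[O:4])cc1.FC(F)(F)[C:9]#[CH:6]>>FC(F)(F)[c:9]1[c:7](=[O:3])[cH:2][c:8](-c2ccccc2)[o:4][cH:6]1`. The isopropoxy member: `CC(C)O[C:8](=[O:4])[CH:2]=[C:7]=[O:3].FC(F)(F)[C:9]#[CH:6]>>CC(C)O[c:8]1[o:4][cH:6][c:9](C(F)(F)F)[c:7](=[O:3])[cH:2]1`. The two reactions drawn here belong to one class: read from left to right, each is a [4+2] cycloaddition of an alpha-oxoketene with an alkyne to a 4H-pyran-4-one.

Both members use the same alkyne, `[CH:6]#[C:9]C(F)(F)F`, a terminal alkyne with a trifluoromethyl group on C9 and a hydrogen on C6. The working part of the other partner is also the same in both: a ketene unit running from O3 through C7 to C2, with C2 bonded to the carbonyl carbon C8, whose oxygen is O4. The chain O4, C8, C2, C7 takes up the two alkyne carbons. Two bonds form, O4-C6 and C7-C9, and no bond breaks outright. As drawn, C8-C2 rises to a double bond, O4-C8 drops to a single bond and C2-C7 drops to a single bond, while C6-C9, a triple bond in the alkyne, is a double bond in the ring.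

The one group that changes stands on C8. C8 forms no new bond itself, but it is next to O4, which does. The phenyl member has a phenyl ring there, attached through a ring carbon, and its partner `O=C=CC(=O)c1ccccc1` is a ketone on that side. The isopropoxy member has an isopropoxy group there, attached through its oxygen, and its partner `CC(C)OC(=O)C=C=O` is an ester on that side.

The products, `[O:3]=[c:7]1[cH:2][c:8](-c2ccccc2)[o:4][cH:6][c:9]1C(F)(F)F` and `CC(C)O[c:8]1[cH:2][c:7](=[O:3])[c:9](C(F)(F)F)[cH:6][o:4]1`, are six-membered rings made up of O4, C6, C9, C7, C2 and C8, with O3 as the carbonyl oxygen on C7.

The two barriers have the same kind of zero: the separated molecules; all barriers here are electronic energies from one level, B3LYP-D3(BJ)/def2-SVP; both media use one set of geometries, optimised in the gas phase; gaps of 1.0 kcal/mol or less are left uncalled. In the gas phase one finds a barrier of 14.0 kcal/mol for the phenyl member and of 17.0 kcal/mol for the isopropoxy member; between the two lies a gap of 3.0 kcal/mol, the phenyl member being the lower. For the phenyl member the barrier in a conductor-like polarizable continuum model of acetonitrile is 16.6 kcal/mol, for the isopropoxy member it is 19.1 kcal/mol; the phenyl member's is the lower by 2.5 kcal/mol. From the gas phase to the conductor-like model of acetonitrile the phenyl member's barrier moves by +2.6 kcal/mol and the isopropoxy member's by +2.1 kcal/mol; the gap, the isopropoxy member's barrier less the phenyl member's, goes from +3.0 kcal/mol to +2.5 kcal/mol: a move of 0.5 kcal/mol. Over 301 counted pairs, made of 218 reactions of this class, barriers move by 2.6 kcal/mol in the median, gaps by 0.4 kcal/mol, each taken without its sign; in eight of ten pairs the gap moves by 0.7 kcal/mol at most; among the 196 pairs with a called gap in the gas phase the order is the same in the conductor-like model of acetonitrile for 170, the other way round for 2 and too close to call for 24; this pair is among those counted. When a further pair of the class is taken up, the estimate of the gap in the conductor-like model of acetonitrile is the gap in the gas phase, to within 0.7 kcal/mol in eight cases of ten; a barrier by itself moves by 2.6 kcal/mol in the median, at least twice as far as a gap (0.4 kcal/mol); how true the continuum model is lies outside these numbers. Here the gap moves by 0.5 kcal/mol, which is within the allowance of 0.7 kcal/mol; the order of the two holds, with the phenyl member the lower in the gas phase as in the conductor-like model of acetonitrile.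

How often such an estimate holds was counted on some computed cases of the class; for further cases it may hold less often.

With the geometries unchanged, a better level, ωB97M-V/def2-TZVP, gives gas-phase barriers of 21.7 kcal/mol for the phenyl member and 24.6 kcal/mol for the isopropoxy member.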